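Student: How does this step run from one side to the other: `N#Cc1cccc([C@@H:1]([F:9])[CH2:2][SiH3:8])c1>>N#Cc1cccc([CH:1]=[CH2:2])c1.[F:9][SiH3:8]`?

Tutor: Let us start with what is drawn. C1 carries the fluorine F9, one hydrogen and the aryl ring with its cyano group. Next to it sits C2, a methylene carbon that carries the silyl group with Si8. As drawn, from left to right, this step is a four-centre beta-elimination of a 2-substituted ethylsilane. Reading across the arrow, C1-F9 breaks, Si8-C2 breaks, Si8-F9 forms, and C2-C1 rises to a double bond.

Here is what one would expect from the structures alone. The forecaster reasoned that the silicon on C2 would ease any positive charge building at C1. The forecaster reasoned that silicon should also reach for F9. It concluded that C1-F9 should loosen before Si8-C2 lets go. The forecaster argued that the cyano group should keep the first stage from running away from the second. The forecaster pictured a path in two stages: fluorine transfer first and silyl departure second. The forecaster also expected a single saddle near the middle of that path. For the barrier, the forecaster reasoned that a four-centre arrangement with nothing outside to assist should be costly. It thought that the silicon on C2 and the new silicon-fluorine bond should pay back part of that cost.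

Now we can go to the calculation and see what the atoms do. For all that comes, the level is B3LYP-D3(BJ)/def2-SVP in the gas phase and the energies are given in electronic energy, unless something else is named; a barrier is counted from the minimum at the reactant end of the path. In the same way, by bond order is meant the Wiberg bond order in the IAO basis, by charge the IAO charge.

Follow F9 on its way between C1 and Si8, and keep an eye on Si8-C2. At 26% of the stretch of the path in which the bonds change the electronic energy at B3LYP-D3(BJ)/def2-SVP in the gas phase is 17.5 kcal/mol above the minimum at the reactant end of the path, with Si8-F9 at 2.13 Å (bond order 0.14), Si8-C2 at 1.94 Å (0.83), C1-F9 at 1.53 Å (0.72).

Where does the transition state lie? The transition state comes at 53% of the stretch of the path in which the bonds change. As for the balance of the three bonds there, the blind forecast that the transition state would be central holds: the three forming and breaking bonds have made 50% of their change in bond order at the transition state, on average: by that measure (under 40% early, over 60% late) it is central; where it lies on the way, in per cent of the stretch, is another measure.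

How high is that saddle? The computed climb comes out as a 31.1 kcal/mol barrier in electronic energy above the minimum at the reactant end of the path at ωB97M-V/def2-TZVP//B3LYP-D3(BJ)/def2-SVP in the gas phase. Right beside it stands a 33.1 kcal/mol barrier in electronic energy above the minimum at the reactant end of the path at B3LYP-D3(BJ)/def2-SVP in the gas phase. The blind forecast of 38.0 kcal/mol for the barrier in electronic energy above the minimum at the reactant end of the path at B3LYP-D3(BJ)/def2-SVP in the gas phase came out 4.9 kcal/mol too high.

Do the bonds change together or one after the other? The blind forecast that the path would run in two stages does not hold: along the path the bonds change in one stage. On the pair C1-F9 and Si8-C2, the forecast that C1-F9 would change before Si8-C2 along the path has the numbers leaning in its favour: they put C1-F9 ahead, though not by enough on every measure for a firm call. At the saddle itself, at the transition state, C1-F9 is further along than Si8-C2.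

Now go to the other side of the saddle and look at F9 and Si8 once more. At 98% of the stretch of the path in which the bonds change the electronic energy at B3LYP-D3(BJ)/def2-SVP in the gas phase is 3.4 kcal/mol above the minimum at the reactant end of the path, with Si8-F9 at 1.65 Å (bond order 0.67), Si8-C2 at 2.62 Å (0.10), C1-F9 at 2.37 Å (0.02). At 98% of that stretch the path is not yet at its end: the energy there lies 19.0 kcal/mol above the minimum at the product end of the path. The calculation gives a reaction energy of -15.6 kcal/mol in electronic energy between the minima at the two ends of the path at B3LYP-D3(BJ)/def2-SVP in the gas phase.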